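In `C[N-:7][N+:3]#[C:9]c1cccc(C(F)(F)F)c1`, N7 carries a methyl group and the formal negative charge, N3 carries the formal positive charge, and C9 bears a phenyl ring with a trifluoromethyl group. In `[CH2:1]=[N:4]C(F)(F)F`, N4 bears a trifluoromethyl group of its own and C1 is a methylene end. The step as drawn is `C[N-:7][N+:3]#[C:9]c1cccc(C(F)(F)F)c1.FC(F)(F)[N:4]=[CH2:1]>>C[N:7]1[N:3]=[C:9](c2cccc(C(F)(F)F)c2)[N:4](C(F)(F)F)[CH2:1]1`. As drawn, from left to right, this step is a 1,3-dipolar cycloaddition of a nitrile imine to an imine. C9-N4 and N7-C1 are the two new bonds, N4-C1 drops to a single bond, N3-C9 drops from a triple to a double bond, and the product holds a ring of five atoms.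

How high is the saddle point of this step? What becomes of that number when the kind of energy, the level of theory or the medium changes? Energies are given in electronic energy at ωB97M-V/def2-TZVP//B3LYP-D3(BJ)/def2-SVP in the gas phase and a barrier is counted from the complex of the two partners, unless something else is named. The calculation finds a barrier that comes to 3.4 kcal/mol above the complex of the two partners, in electronic energy at ωB97M-V/def2-TZVP//B3LYP-D3(BJ)/def2-SVP in the gas phase. Zero-point energy comes in next, and the same saddle point then has a barrier that comes to 3.6 kcal/mol above the complex of the two partners, in electronic energy with zero-point energy at ωB97M-V/def2-TZVP//B3LYP-D3(BJ)/def2-SVP in the gas phase. At B3LYP-D3(BJ)/def2-SVP in the gas phase, electronic energy with zero-point energy in place of electronic energy moves the barrier, counted from the complex of the two partners, by 0.2 kcal/mol: the two values count as about the same. Enthalpy is the next kind, with a barrier that comes to 2.6 kcal/mol above the complex of the two partners, in enthalpy at ωB97M-V/def2-TZVP//B3LYP-D3(BJ)/def2-SVP in the gas phase.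

The free energy of activation is the difference in Gibbs free energy between the transition state and the starting point of the step, with the thermal and vibrational terms included. The harmonic treatment leads to a barrier that comes to 5.4 kcal/mol above the complex of the two partners, in free energy (harmonic, 1 atm) at ωB97M-V/def2-TZVP//B3LYP-D3(BJ)/def2-SVP in the gas phase. At B3LYP-D3(BJ)/def2-SVP in the gas phase, free energy (harmonic, 1 atm) in place of electronic energy raises the barrier, counted from the complex of the two partners, by 2.0 kcal/mol. The separate treatment of the low modes leads to a barrier that comes to 4.6 kcal/mol above the complex of the two partners, in free energy (low modes after Grimme, 1 atm) at ωB97M-V/def2-TZVP//B3LYP-D3(BJ)/def2-SVP in the gas phase. The other standard state comes with a barrier that comes to 5.4 kcal/mol above the complex of the two partners, in free energy (harmonic, 1 M) at ωB97M-V/def2-TZVP//B3LYP-D3(BJ)/def2-SVP in the gas phase, and with a barrier that comes to 4.6 kcal/mol above the complex of the two partners, in free energy (low modes after Grimme, 1 M) at ωB97M-V/def2-TZVP//B3LYP-D3(BJ)/def2-SVP in the gas phase.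

What do the same structures give at other levels? On the geometries optimised at B3LYP-D3(BJ)/def2-SVP, the saddle point's and those of the minima on both sides, the barrier in electronic energy above the complex of the two partners in the gas phase comes to 3.2 kcal/mol at B3LYP-D3(BJ)/def2-SVP, 2.4 kcal/mol at B3LYP-D3(BJ)/6-31G(d), 2.9 kcal/mol at M06-2X/6-31G(d), 4.5 kcal/mol at ωB97X-D/def2-SVP and 3.4 kcal/mol at ωB97M-V/def2-TZVP. Set against the level of the geometries, from B3LYP-D3(BJ)/def2-SVP to B3LYP-D3(BJ)/6-31G(d)//B3LYP-D3(BJ)/def2-SVP the barrier, counted from the complex of the two partners, moves by 0.8 kcal/mol: the two values count as about the same; both barriers are in electronic energy in the gas phase. In the next comparison, from B3LYP-D3(BJ)/def2-SVP to M06-2X/6-31G(d)//B3LYP-D3(BJ)/def2-SVP the barrier, counted from the complex of the two partners, moves by 0.3 kcal/mol: the two values count as about the same; both barriers are in electronic energy in the gas phase. In the last comparison, from B3LYP-D3(BJ)/def2-SVP to ωB97X-D/def2-SVP//B3LYP-D3(BJ)/def2-SVP the barrier, counted from the complex of the two partners, rises by 1.3 kcal/mol; both barriers are in electronic energy in the gas phase.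

Continuum media come last. The barrier, counted from the complex of the two partners, moves by 0.3 kcal/mol on the way from the gas phase into a conductor-like polarizable continuum model of acetonitrile, at B3LYP-D3(BJ)/def2-SVP, in electronic energy: the two values count as about the same, and the barrier, counted from the complex of the two partners, moves by 0.3 kcal/mol on the way from the gas phase into the SMD (solvation model based on density) continuum model of acetonitrile, at B3LYP-D3(BJ)/def2-SVP, in electronic energy: the two values count as about the same. In the second solvent, the barrier, counted from the complex of the two partners, moves by 0.1 kcal/mol on the way from the gas phase into a conductor-like polarizable continuum model of toluene, at B3LYP-D3(BJ)/def2-SVP, in electronic energy: the two values count as about the same, and the barrier, counted from the complex of the two partners, moves by 0.0 kcal/mol on the way from the gas phase into the SMD (solvation model based on density) continuum model of toluene, at B3LYP-D3(BJ)/def2-SVP, in electronic energy: the two values count as about the same.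

The step has a -51.5 kcal/mol reaction energy between the minima at the two ends of the path, in electronic energy at B3LYP-D3(BJ)/def2-SVP in the gas phase. It ends with a -58.7 kcal/mol reaction energy between the minima at the two ends of the path, in electronic energy at ωB97M-V/def2-TZVP//B3LYP-D3(BJ)/def2-SVP in the gas phase.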